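The bonds to be made and broken are read off the labelled reaction, `Brc1ccc(-c2cc[c:9]([N:7]=[N+:2]=[N-:4])[n:8]c2)cc1>>Brc1ccc(-c2cc[c:9]3[n:7][n:2][n:4][n:8]3c2)cc1`. As drawn, from left to right, this step is an azide-tetrazole ring closure. N8-N4 is the one bond that has to form, and no bond breaks, so every pair of atoms bonded in the reactant stays bonded in the product. The reactant is a pyridine with two substituents. N8 is the ring nitrogen, bonded to C9 and to a ring carbon that carries hydrogen, and it bears no substituent. C9, its neighbour, bears the azide group through N7. That group is an open chain of three nitrogen atoms: N7 is bonded to C9, N2 stands in the middle with the formal positive charge, and N4 stands at the free end with the formal negative charge. The other substituent, a para-bromophenyl group, stands on the ring carbon para to C9; none of the labelled atoms bears it. In the reactant N4 and N8 are unbonded, and they are linked through the chain N4, N2, N7, C9, so a bond between them closes a ring of five atoms. That ring is the new feature of the product: a tetrazole ring of C9, N7, N2, N4 and N8, fused to the six-membered ring through the shared atoms C9 and N8. As drawn, C9-N7 gains double-bond character, the formal charges on N2 and N4 are gone, and N8, formerly two-coordinate, now bears N4 as its third neighbour. Counted from the reactant at its lowest located minimum: electronic energies, gas phase, geometries from B3LYP-D3(BJ)/def2-SVP throughout. This step's barrier reads 20.8 kcal/mol at B3LYP-D3(BJ)/def2-SVP and 20.7 kcal/mol at B3LYP-D3(BJ)/def2-TZVP, a move by -0.1 kcal/mol. Eight of ten of the 355 steps of its class computed alike show a move between -0.5 kcal/mol and +0.7 kcal/mol, with a median of -0.1 kcal/mol: this step lies inside that span. A small median move, -0.1 kcal/mol: on a next step of this class computed alike allow for 0.8 kcal/mol around the barrier at B3LYP-D3(BJ)/def2-SVP with the median added: so near the sum came to the barrier at B3LYP-D3(BJ)/def2-TZVP in eight of ten or more of these steps. For this step the sum is 20.7 kcal/mol and the barrier at B3LYP-D3(BJ)/def2-TZVP 20.7 kcal/mol: 0.0 kcal/mol apart, within the allowance.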